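What can be read off the drawings before anything is computed? One diazo partner, `CC(C)=[N+]=[N-]`, meets two alkenes, `C[C:1](C)=[CH:4]C(=O)C(F)(F)F` and `C[C:1](C)=[CH:4]CC#N`. In both alkenes C1 carries two methyl groups, and C4 carries a hydrogen and the group that varies. In the trifluoroacetyl member the carbonyl carbon of that group stands directly on C4, with the trifluoromethyl group beyond it. In the cyanomethyl member a methylene stands on C4, and the cyano group hangs from that methylene. The step as drawn is `C[C:3](C)=[N+:5]=[N-:8].C[C:1](C)=[CH:4]C(=O)C(F)(F)F>>C[C:3]1(C)[N:5]=[N:8][C@@H:4](C(=O)C(F)(F)F)[C:1]1(C)C`, and for the other member `C[C:3](C)=[N+:5]=[N-:8].C[C:1](C)=[CH:4]CC#N>>C[C:3]1(C)[N:5]=[N:8][C@@H:4](CC#N)[C:1]1(C)C`. Two new bonds form, C3-C1 and N8-C4, and C1-C4 and C3-N5 each drop to a single bond. The product holds a five-membered ring. So the group that varies sits on an atom that gains a bond.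

What should such a change do? The forecaster reasoned that the diazo carbon C3 would be the nucleophilic end of the dipole. It reasoned that the barrier would be set mainly by how well the alkene would accept electron density. It expected the cyano group to exert only a mild pull through the methylene, and it judged that alkene a poor partner. The forecaster thought the trifluoroacetyl carbonyl would be an exceptionally strong acceptor, and it expected C3 to attack C1 as the beta carbon of that enone. The forecaster concluded that the trifluoroacetyl member would have the lower barrier, and it guessed a size for the gap.

The setting, unless another is named: electronic energy, ωB97M-V/def2-TZVP//B3LYP-D3(BJ)/def2-SVP, the gas phase, with a barrier measured from the separated molecules. The blind forecast that the trifluoroacetyl member would have the lower barrier holds: the barrier in electronic energy above the separated molecules at ωB97M-V/def2-TZVP//B3LYP-D3(BJ)/def2-SVP in the gas phase for the trifluoroacetyl member, 9.0 kcal/mol, is lower than that for the cyanomethyl member, 14.6 kcal/mol. As for the gap between the members, the blind forecast of 10.0 kcal/mol for the gap by which the trifluoroacetyl member would lie below the other, both barriers taken in electronic energy above the separated molecules at ωB97M-V/def2-TZVP//B3LYP-D3(BJ)/def2-SVP in the gas phase, came out 4.4 kcal/mol too large. What, then, does the change of group do to the barrier? The barrier in electronic energy above the separated molecules at ωB97M-V/def2-TZVP//B3LYP-D3(BJ)/def2-SVP in the gas phase of the trifluoroacetyl member lies 5.6 kcal/mol below that of the cyanomethyl member. Does one method suffice for that comparison? The barrier in electronic energy above the separated molecules at B3LYP-D3(BJ)/def2-SVP in the gas phase for the cyanomethyl member, 10.6 kcal/mol, is higher than that for the trifluoroacetyl member, 5.4 kcal/mol.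

For the transition states, bond orders are Wiberg bond orders in the IAO basis and charges are IAO charges, at B3LYP-D3(BJ)/def2-SVP. What has to be known there is how far each bond has come. The group stands on C4. The next bond to ask about is N8-C4. The share of its change in bond order that N8-C4 has made at the transition state of the cyanomethyl member, 33%, is larger than that at the transition state of the trifluoroacetyl member, 21%. The other forming bond is C3-C1. The share of its change in bond order that C3-C1 has made at the transition state of the trifluoroacetyl member, 43%, is larger than that at the transition state of the cyanomethyl member, 36%. How do the two bonds stand within each member? At the transition state of the trifluoroacetyl member, C3-C1 is further along than N8-C4. By contrast, at the transition state of the cyanomethyl member, C3-C1 and N8-C4 are about equally far along. Where on the path do the two transition states stand? The transition state is early in both members. And where does the step end? The reaction energy in electronic energy between the separate, relaxed molecules of the two sides at ωB97M-V/def2-TZVP//B3LYP-D3(BJ)/def2-SVP in the gas phase for the trifluoroacetyl member, -32.4 kcal/mol, is higher than that for the cyanomethyl member, -41.6 kcal/mol.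

Back at the transition state, the charges remain to be checked, atom by atom. Start at the carbon that bears the group. The charge on C4 at the transition state of the cyanomethyl member, -0.16 e, is more positive than that at the transition state of the trifluoroacetyl member, -0.26 e. Its neighbour in the old double bond comes next. The charge on C1 at the transition state of the cyanomethyl member, 0.00 e, is more negative than that at the transition state of the trifluoroacetyl member, 0.07 e. On the diazo side, the charge on C3 at the transition state of the cyanomethyl member, 0.03 e, and that at the transition state of the trifluoroacetyl member, 0.04 e, are about the same. At the terminal nitrogen, the charge on N8 at the transition state of the cyanomethyl member, -0.11 e, is more negative than that at the transition state of the trifluoroacetyl member, -0.05 e. Which charge goes along with the barrier here?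

In this pair the lower barrier in electronic energy above the separated molecules at ωB97M-V/def2-TZVP//B3LYP-D3(BJ)/def2-SVP in the gas phase goes with the less negative charge on N8 at the transition state.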